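Student: How high is the barrier for this step, and how far does that number differ from one level of theory to the next?

Tutor: Start with the drawing, before any energy. `C/[CH:3]=[N+:6](/C)[O-:2].CC/[CH:5]=[N:1]/C>>CC[C@H:5]1[C@H:3](C)[N:6](C)[O:2][N:1]1C` On the left, C3 carries a methyl group and a hydrogen and is double-bonded to N6. N6 holds the formal positive charge, carries a methyl group of its own and is bonded to O2, which holds the formal negative charge. In the partner, C5 carries an ethyl group and a hydrogen and is double-bonded to N1, and N1 carries a methyl group.

Now read across the arrow. C3-C5 forms and O2-N1 forms. C3-N6 drops to a single bond, and C5-N1 drops to a single bond. The product has a five-membered ring of C3, C5, N1, O2 and N6.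

As drawn, from left to right, this step is a 1,3-dipolar cycloaddition of a nitrone to an imine. This way round is one of two ways in which these two partners could add; calculation alone does not settle which way such partners take in an experiment.

The saddle point between the two sides has the endo shape. It and the minima on both sides were optimised at B3LYP-D3(BJ)/def2-SVP, and every other level here is a single point on those geometries. Two questions are open. How high is the saddle point over the separated molecules at each level? And what energy lies between the two sides at each level?

One convention for all that comes: unless the sentence names something else, read every energy as electronic energy at B3LYP-D3(BJ)/def2-SVP in the gas phase and every barrier as measured from the separated molecules.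

At the geometry's own level the calculation gives a 21.2 kcal/mol barrier at B3LYP-D3(BJ)/def2-SVP in the gas phase, in electronic energy, above the separated molecules. Same functional, another basis set: the single point there yields a 27.2 kcal/mol barrier at B3LYP-D3(BJ)/def2-TZVP//B3LYP-D3(BJ)/def2-SVP in the gas phase, in electronic energy, above the separated molecules. Then comes a second functional, and its first single point yields a 27.1 kcal/mol barrier at M06-2X/6-311+G(d,p)//B3LYP-D3(BJ)/def2-SVP in the gas phase, in electronic energy, above the separated molecules. That second functional with another basis set brings a 29.6 kcal/mol barrier at M06-2X/def2-TZVP//B3LYP-D3(BJ)/def2-SVP in the gas phase, in electronic energy, above the separated molecules.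

Now the two sides of the step. At the geometry's own level the calculation puts the step at a reaction energy of 4.8 kcal/mol at B3LYP-D3(BJ)/def2-SVP in the gas phase, in electronic energy, between the separate, relaxed molecules of the two sides. The next single point has a reaction energy of 11.5 kcal/mol at B3LYP-D3(BJ)/def2-TZVP//B3LYP-D3(BJ)/def2-SVP in the gas phase, in electronic energy, between the separate, relaxed molecules of the two sides. With the second functional we meet a reaction energy of 1.7 kcal/mol at M06-2X/6-311+G(d,p)//B3LYP-D3(BJ)/def2-SVP in the gas phase, in electronic energy, between the separate, relaxed molecules of the two sides. The last single point brings a reaction energy of 3.5 kcal/mol at M06-2X/def2-TZVP//B3LYP-D3(BJ)/def2-SVP in the gas phase, in electronic energy, between the separate, relaxed molecules of the two sides.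

That leaves your second question, how far each barrier lies from the one at the geometry's own level. Taking the levels in the same order, with B3LYP-D3(BJ)/def2-SVP as the reference, B3LYP-D3(BJ)/def2-TZVP//B3LYP-D3(BJ)/def2-SVP gives a barrier, counted from the separated molecules, that is 6.0 kcal/mol higher, in electronic energy in the gas phase. For the first single point with the second functional, with B3LYP-D3(BJ)/def2-SVP as the reference, M06-2X/6-311+G(d,p)//B3LYP-D3(BJ)/def2-SVP gives a barrier, counted from the separated molecules, that is 5.9 kcal/mol higher, in electronic energy in the gas phase. And for the last one, with B3LYP-D3(BJ)/def2-SVP as the reference, M06-2X/def2-TZVP//B3LYP-D3(BJ)/def2-SVP gives a barrier, counted from the separated molecules, that is 8.4 kcal/mol higher, in electronic energy in the gas phase.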